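`CO[B:5](OC)[CH2:2][C:8]#[C:9]C(F)F.CC[CH:1]=[O:4]`

At the saddle point, does boron still belong to C2, or already to O4?

I start from the drawing: `CO[B:5](OC)[CH2:2][C:8]#[C:9]C(F)F.CC[CH:1]=[O:4]>>CC[C@@H:1]([C:9](C(F)F)=[C:8]=[CH2:2])[O:4][B:5](OC)OC`. As drawn, from left to right, this step is a propargylboration of an aldehyde, in which the far end of the triple bond takes the carbonyl carbon over a ring of six. Partner A is `CO[B:5]([CH2:2][C:8]#[C:9]C(F)F)OC`, which bears C2, B5, C8 and C9, and partner B is `CC[CH:1]=[O:4]`, which bears C1 and O4.

Now I read the atoms. B5 carries two methoxy groups and C2, a methylene carbon. C2 is joined to C8. C8 and C9 share the triple bond, and C9 bears the difluoromethyl group. C1 is the carbonyl carbon, with an ethyl group and a hydrogen on it, and O4 is its oxygen.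

Next, the bookkeeping. C9-C1 must form. B5-O4 must form. C2-B5 must break. O4-C1 drops to a single bond, C8-C9 drops from a triple to a double bond, and C8-C2 gains double-bond character. I will track the three drawn changes that form or break a bond. Do they run as one event, and in what order?

On to the saddle point. The optimised structure has C9-C1 at 2.23 Å and B5-O4 at 1.54 Å and C2-B5 at 1.78 Å at the transition state. Lengths alone leave my question open, so I turn to bonding. By bond order is meant the Wiberg bond order in the IAO basis, by charge the IAO charge, at B3LYP-D3(BJ)/def2-SVP. At boron I find C2-B5 with a bond order of 0.61 at the transition state and B5-O4 with a bond order of 0.71. How far has each bond come? B5-O4 has covered 63% of the way to its product bond order. C2-B5 has covered 32% of the way to its product bond order. C9-C1 has covered 29% of the way to its product bond order. Along the path C2-B5 lags behind B5-O4. Along the path C9-C1 and C2-B5 change together. Where on the path am I? The saddle point is central, and along the path the bonds change in one stage.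

What does it cost to bend each partner into this shape? I need energies now. Energies are given in electronic energy at ωB97M-V/def2-TZVP//B3LYP-D3(BJ)/def2-SVP in the gas phase and a barrier is counted from the separated molecules, unless something else is named. In the calculation, the electronic distortion energy of partner B at B3LYP-D3(BJ)/def2-SVP in the gas phase, 11.6 kcal/mol, is smaller than that of partner A, 45.1 kcal/mol. Next comes an electronic interaction energy of -55.9 kcal/mol between the two distorted partners at the transition state at B3LYP-D3(BJ)/def2-SVP in the gas phase.

How high is the climb? The calculation gives a 6.3 kcal/mol barrier in electronic energy above the separated molecules at ωB97M-V/def2-TZVP//B3LYP-D3(BJ)/def2-SVP in the gas phase.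

Where does the step end? It ends with a -45.6 kcal/mol reaction energy in electronic energy between the separate, relaxed molecules of the two sides at ωB97M-V/def2-TZVP//B3LYP-D3(BJ)/def2-SVP in the gas phase.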